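The question is which bonds change when an alkene meets a peroxy acid, and how high the barrier of this step is.

The alkene `CC(C)(C)[CH:4]=[CH2:5]` has a tert-butyl group on C4, which also bears one hydrogen, and C5 is a methylene end. The peroxy acid `C[C:1](=[O:10])[O:3][OH:9]` has a methyl group on C1; C1 is doubly bonded to O10 and singly bonded to O3, O3 is bonded to O9, and O9 bears H9. The reaction as drawn is `CC(C)(C)[CH:4]=[CH2:5].C[C:1](=[O:10])[O:3][OH:9]>>CC(C)(C)[C@@H:4]1[CH2:5][O:9]1.C[C:1]([OH:10])=[O:3]`.

Going through the product side atom by atom settles what has to happen. One product, `CC(C)(C)[C@@H:4]1[CH2:5][O:9]1`, is a three-membered ring of two carbons and one oxygen, with the tert-butyl group on one of the ring carbons. The oxygen of that ring is O9, so the peroxide link has to go: O9-O3 breaks. On the alkene side, C5-O9 forms, C4-O9 forms, and C5-C4 drops to a single bond. O9 carries H9 in the peroxy acid and bears no hydrogen in the ring, so O9-H9 breaks as well. The other product, `C[C:1](=[O:3])[OH:10]`, is acetic acid, and there the former H9 stands on O10: H9-O10 forms. That makes three bonds formed and two broken. In acetic acid, O3 is the doubly bonded oxygen on C1 and O10 is the hydroxyl oxygen, so O3-C1 rises to a double bond and C1-O10 drops to a single bond. The peroxy acid thus hands O9 to the two alkene carbons and keeps O3 and O10, and H9 passes from O9 to O10. The methyl group on C1 and the tert-butyl group on C4 stay in place throughout.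

Each number in a solvent rests on single points at the gas-phase geometries, in electronic energy at B3LYP-D3(BJ)/def2-SVP, and is set against the gas phase; the barrier is counted from the complex of the two partners; up to 0.5 kcal/mol counts as about the same. The calculation finds a barrier of 18.3 kcal/mol in the gas phase. Acetonitrile lowers the barrier by 3.0 kcal/mol in the conductor-like model and lowers it by 1.7 kcal/mol in SMD. Toluene lowers the barrier by 1.5 kcal/mol in the conductor-like model and lowers it by 0.7 kcal/mol in SMD. Of the two solvents in the conductor-like model, acetonitrile gives the lower barrier, by 1.5 kcal/mol. Charges are IAO charges. The named atoms are C4 and C5 of the alkene and C1, O3, O9, O10 and H9 of the peroxy acid, and the bonds that change at them are C5-O9, C4-O9, H9-O10, O9-H9, O9-O3, O3-C1, C5-C4 and C1-O10. At the transition state the named atoms bear about as much charge, signs aside, as at the reactant end of the path. Of every 100 steps computed alike whose named atoms bear about as much charge, signs aside, at the transition state, acetonitrile in the conductor-like model lowers the barrier in 51, leaves it about the same in 33 and raises it in 16: this step is one of the 51 with the lower barrier; in SMD acetonitrile lowers this step's barrier.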